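`O=[C:1]=[CH:9]Br.C[Si](C)(C)OC[CH:5]=[O:3]`

Bromine sits directly on C9, the terminal carbon of the ketene `O=[C:1]=[CH:9]Br`, while C1, its central carbon, carries the doubly bonded oxygen. In the aldehyde `C[Si](C)(C)OC[CH:5]=[O:3]`, C5 bears one hydrogen and a methylene group whose oxygen is capped by a trimethylsilyl group, and O3 is the carbonyl oxygen on C5. Two bonds form, C9-C5 and C1-O3. C9-C1 drops to a single bond, and C5-O3 drops to a single bond. The product `C[Si](C)(C)OC[C@@H:5]1[O:3][C:1](=O)[C@@H:9]1Br` contains a four-membered lactone ring. In that ring, the bromine stands on C9 and the silyl ether chain stands on the neighbouring C5, with C1 as the carbonyl carbon and O3 as the ring oxygen.

From the structures one would expect C1 to be the electrophilic end of the ketene and C9 its nucleophilic end. Bromine on C9 should make C1 still more electrophilic. The forecaster reasoned that a lone pair on O3 should attack an empty in-plane orbital at C1. The forecaster reasoned that the C9-C5 interaction would have to develop out of the ketene plane, and that the two bond formations could not progress evenly. It expected C1-O3 to lead and C9-C5 to close later along the same descent. Such a course would give one transition state but a path in two distinguishable stages. The forecaster judged that C1-O3 should be advanced at the transition state and C9-C5 still long, and that the transition state should be central overall. The forecaster argued that O3 would be a weak nucleophile with no acid to assist it, and that the bromine should ease the climb somewhat.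

To follow the path, its energies need a common footing. Barriers are counted from the complex of the two partners; unless something else is named they are given in electronic energy, in the gas phase, at B3LYP-D3(BJ)/def2-SVP. The bonding along the way needs a measure too. The bond orders are of Wiberg's kind, in the IAO basis. On the reactant side of the path, attention goes to the two pairs of atoms that are to bond, C9 with C5 and C1 with O3. 1% into the stretch of the path in which the bonds change, the electronic energy at B3LYP-D3(BJ)/def2-SVP in the gas phase stands at 10.9 kcal/mol above the complex of the two partners; C9-C5 is 2.65 Å long (bond order 0.04), C1-O3 is 2.24 Å long (0.08). Where on the path does the summit stand? The transition state lies at 27% of the stretch of the path in which the bonds change. How high is it? The calculation finds a 20.4 kcal/mol barrier in electronic energy above the complex of the two partners at B3LYP-D3(BJ)/def2-SVP in the gas phase. Beside it stands a 23.0 kcal/mol barrier in electronic energy above the complex of the two partners at ωB97M-V/def2-TZVP//B3LYP-D3(BJ)/def2-SVP in the gas phase. For the height of the climb, the blind forecast of 27.0 kcal/mol for the barrier in electronic energy above the complex of the two partners at B3LYP-D3(BJ)/def2-SVP in the gas phase came out 6.6 kcal/mol too high. The blind forecast that the transition state would be central does not hold: judged by how far the bond changes have come, the transition state is early.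

On the product side of the transition state, the same two pairs of atoms come up for inspection. 49% into the stretch of the path in which the bonds change, the electronic energy at B3LYP-D3(BJ)/def2-SVP in the gas phase stands at 13.1 kcal/mol above the complex of the two partners; C9-C5 is 2.03 Å long (bond order 0.66), C1-O3 is 1.45 Å long (0.83). How do the two bonds compare along the whole stretch? C1-O3 reaches half of its change at 30% of the stretch of the path in which the bonds change, and C9-C5 reaches half of its change at 38% of that stretch. As for the shape of the path, the blind forecast that the path would run in two stages does not hold: the path has a single stage. The forecast that C1-O3 would change before C9-C5 along the path has the numbers leaning in its favour: they put C1-O3 ahead, though not by enough on every measure for a firm call.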